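At the saddle point of `C/[N+:6]([O-:3])=[CH:2]/C1CC1.C/[CH:7]=[CH:4]\C(F)(F)F>>C[N:6]1[O:3][C@H:4](C(F)(F)F)[C@H:7](C)[C@@H:2]1C1CC1`, the reacting atoms C2, N6, O3, C4 and C7 form a ring of five atoms, and its shape is exo, with methyl as the reference group. As drawn, from left to right, this step is a 1,3-dipolar cycloaddition of a nitrone to an alkene.

What can be read from the drawing alone? C2 is double-bonded to N6 and carries the cyclopropyl group. N6 carries a methyl group and a positive formal charge, and it is joined to O3, which has a negative one. C7 is double-bonded to C4, with a methyl group on C7 and the trifluoromethyl group on C4. C2-C7 forms, and O3-C4 forms. C2-N6 drops to a single bond. C7-C4 drops to a single bond.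

That is the bookkeeping; the drawing gives no energy. Where do the structures come from? The saddle point and the minima on both sides were optimised at B3LYP-D3(BJ)/def2-SVP, and every other level is a single point on those structures. Two things remain open. What happens to the barrier on going from the geometry's level to each other level? And what does each level then give for the barrier and for the reaction energy? The setting, unless another is named: electronic energy, B3LYP-D3(BJ)/def2-SVP, the gas phase, with a barrier measured from the separated molecules.

Two levels differ from the geometry's own in the basis set alone, so these are the ones to ask about to begin with. In the calculation, from B3LYP-D3(BJ)/def2-SVP to B3LYP-D3(BJ)/6-31G(d)//B3LYP-D3(BJ)/def2-SVP the barrier, counted from the separated molecules, moves by 0.1 kcal/mol: the two values count as about the same; both barriers are in electronic energy in the gas phase. For the second of them, from B3LYP-D3(BJ)/def2-SVP to B3LYP-D3(BJ)/def2-TZVP//B3LYP-D3(BJ)/def2-SVP the barrier, counted from the separated molecules, rises by 7.8 kcal/mol; both barriers are in electronic energy in the gas phase. The next level brings a different functional and a different basis set, and a sceptic asks for its number separately: from B3LYP-D3(BJ)/def2-SVP to M06-2X/6-311+G(d,p)//B3LYP-D3(BJ)/def2-SVP the barrier, counted from the separated molecules, rises by 4.8 kcal/mol; both barriers are in electronic energy in the gas phase. One functional remains, on two basis sets. On the basis set of the geometry's level, from B3LYP-D3(BJ)/def2-SVP to ωB97X-D/def2-SVP//B3LYP-D3(BJ)/def2-SVP the barrier, counted from the separated molecules, rises by 1.8 kcal/mol; both barriers are in electronic energy in the gas phase. On the other basis set, from B3LYP-D3(BJ)/def2-SVP to ωB97X-D/def2-TZVP//B3LYP-D3(BJ)/def2-SVP the barrier, counted from the separated molecules, rises by 9.1 kcal/mol; both barriers are in electronic energy in the gas phase.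

A shift still leaves the question of the values themselves. What does each level give for the height of this saddle point? Level after level on the same structures (the saddle point and the minima on both sides, from B3LYP-D3(BJ)/def2-SVP), the barrier in electronic energy above the separated molecules in the gas phase reads 8.0 kcal/mol at B3LYP-D3(BJ)/def2-SVP, 8.1 kcal/mol at B3LYP-D3(BJ)/6-31G(d), 15.8 kcal/mol at B3LYP-D3(BJ)/def2-TZVP, 12.8 kcal/mol at M06-2X/6-311+G(d,p), 9.8 kcal/mol at ωB97X-D/def2-SVP and 17.1 kcal/mol at ωB97X-D/def2-TZVP.

The other end of the path needs the same check. How far apart in energy do the two sides lie, level by level? The calculation gives a reaction energy of -28.8 kcal/mol between the separate, relaxed molecules of the two sides, in electronic energy at B3LYP-D3(BJ)/def2-SVP in the gas phase. Next comes a reaction energy of -29.7 kcal/mol between the separate, relaxed molecules of the two sides, in electronic energy at B3LYP-D3(BJ)/6-31G(d)//B3LYP-D3(BJ)/def2-SVP in the gas phase. After it stands a reaction energy of -19.6 kcal/mol between the separate, relaxed molecules of the two sides, in electronic energy at B3LYP-D3(BJ)/def2-TZVP//B3LYP-D3(BJ)/def2-SVP in the gas phase. The following entry is a reaction energy of -33.4 kcal/mol between the separate, relaxed molecules of the two sides, in electronic energy at M06-2X/6-311+G(d,p)//B3LYP-D3(BJ)/def2-SVP in the gas phase. Then comes a reaction energy of -36.2 kcal/mol between the separate, relaxed molecules of the two sides, in electronic energy at ωB97X-D/def2-SVP//B3LYP-D3(BJ)/def2-SVP in the gas phase. The last entry is a reaction energy of -28.3 kcal/mol between the separate, relaxed molecules of the two sides, in electronic energy at ωB97X-D/def2-TZVP//B3LYP-D3(BJ)/def2-SVP in the gas phase.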